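Take `C[O:4][C:8][CH2:6]F>>C[O:4]/[CH:8]=[CH:6]/F` and name the bonds that have to be made and broken: H6-C8 forms and H6-C6 breaks. As drawn, from left to right, this step is a 1,2-shift of hydrogen in a singlet carbene. What do you have on the left? A carbene, with C8 as the carbene carbon. Count the neighbours of C8: O4 and C6, two atoms, and no hydrogen on it at all. And O4, what does it carry? A methyl group, so C8 bears a methoxy group through O4. Now look at C6. It is a saturated carbon, and beyond its bond to C8 it holds the fluorine, H6 and one further hydrogen. Which hydrogen is the one to watch? H6, the one that moves. C6 and C8 are directly bonded, so the hydrogen passes between two neighbouring atoms, and you can see that from the labels alone. What happens to the bond between those two carbons? C6-C8 is a single bond on the left and rises to a double bond on the right. And O4-C8? You see it drawn as a single bond on both sides. Which atoms stay out of all this? The methyl group, the fluorine and the other hydrogen on C6 keep the partners they had on the left. What, then, is new in the product? It is an alkene: C6-C8 is its double bond, C8 now bears the former H6 beside the methoxy group, and C6 bears the fluorine and one hydrogen, with O4 and the fluorine drawn on opposite sides of that double bond. Counted from the reactant at its lowest located minimum; in this class one molecule passes through the saddle point; all at B3LYP-D3(BJ)/def2-SVP, geometries and harmonic frequencies too, as an ideal gas at 298.15 K and 1 atm. The Gibbs free energy of activation is the electronic barrier plus the changes in zero-point energy and thermal enthalpy, plus the entropy term, which is minus the temperature times the change in entropy. This reaction's barrier: 25.6 kcal/mol in electronic energy, 23.7 kcal/mol in free energy; the correction is -1.9 kcal/mol. In the 117 reactions counted for this class the median correction is -1.6 kcal/mol, four in five from -2.6 kcal/mol to -0.8 kcal/mol; here it lies inside that range. A margin of 1.0 kcal/mol around the electronic barrier less 1.6 kcal/mol took in at least four in five of these reactions: keep it for a further reaction. 25.6 kcal/mol less 1.6 kcal/mol leaves 24.0 kcal/mol; computed: 23.7 kcal/mol; the gap, 0.3 kcal/mol, lies inside the margin.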